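Look at the two dienes on the board: `C[C:7]1=[CH:3][CH:5]=[CH:6]C1` and `Cl[C:7]1=[CH:3][CH:5]=[CH:6]C1`. Each is a ring of five carbons, and a methylene carbon links C7 to C6 across the ring. What differs between them? One group on C7: a methyl group in the first, a chlorine atom in the second. The other diene end, C6, carries a hydrogen. Both dienes meet the same aldehyde, `CCC[CH:1]=[O:2]`, whose carbonyl carbon C1 bears a propyl chain and whose oxygen is O2.

Now write the methyl reaction out in full: `C[C:7]1=[CH:3][CH:5]=[CH:6]C1.CCC[CH:1]=[O:2]>>CCC[C@@H:1]1[C@H:6]2C[C@:7](C)([CH:3]=[CH:5]2)[O:2]1`. The chloro reaction is drawn alike: `Cl[C:7]1=[CH:3][CH:5]=[CH:6]C1.CCC[CH:1]=[O:2]>>CCC[C@H:1]1[C@@H:6]2C[C@@:7](Cl)([CH:3]=[CH:5]2)[O:2]1`. Two bonds form, C6-C1 and C7-O2. C1-O2, C7-C3 and C5-C6 drop to single bonds, and C5-C3 rises to a double bond. Where does the change sit, then? Directly on C7, an atom that takes on a new bond.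

What would you expect from the structures alone? The forecaster reasoned that electrons would flow from the diene into the carbonyl group and that C7 would take on partial positive character. It argued that a methyl group would enrich the diene and support that charge. The forecaster judged that the inductive pull of chlorine would outweigh its lone-pair donation. It concluded that the methyl member would have the lower barrier, and it guessed a size for the gap.

Unless something else is named, an energy here is an electronic energy at ωB97M-V/def2-TZVP on geometries from B3LYP-D3(BJ)/def2-SVP in the gas phase and a barrier is counted from the separated molecules. On the direction, the blind forecast that the methyl member would have the lower barrier holds: the barrier in electronic energy above the separated molecules at ωB97M-V/def2-TZVP//B3LYP-D3(BJ)/def2-SVP in the gas phase for the chloro member, 20.9 kcal/mol, is higher than that for the methyl member, 18.2 kcal/mol. The blind forecast of 2.0 kcal/mol for the gap by which the methyl member would lie below the other, both barriers taken in electronic energy above the separated molecules at ωB97M-V/def2-TZVP//B3LYP-D3(BJ)/def2-SVP in the gas phase, came out 0.7 kcal/mol too small, which counts as a hit. With the group on C7 changed from methyl to chloro, the barrier in electronic energy above the separated molecules at ωB97M-V/def2-TZVP//B3LYP-D3(BJ)/def2-SVP in the gas phase of the chloro member lies 2.7 kcal/mol above that of the methyl member.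

Now go to the transition states. Each member runs through an endo path, with propyl as the reference group, and its reacting atoms form a ring of six. By bond order is meant the Wiberg bond order in the IAO basis, at B3LYP-D3(BJ)/def2-SVP. The bond to ask about is C7-O2, on the very atom that carries the group, and you set it beside C6-C1. Take the methyl member: C6-C1 is further along than C7-O2 at the transition state of the methyl member. And with chlorine on C7? At the transition state of the chloro member, C7-O2 is less advanced than C6-C1. Bond by bond, the two members are about the same in the C6-C1 distance, the C7-O2 distance, the share of its change in bond order that C6-C1 has made and the share of its change in bond order that C7-O2 has made, all at the transition state.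

Where do these saddle points stand on the path? The transition state is central in both members. And where does the step end? The reaction energy in electronic energy between the separate, relaxed molecules of the two sides at ωB97M-V/def2-TZVP//B3LYP-D3(BJ)/def2-SVP in the gas phase for the methyl member, -13.0 kcal/mol, and that for the chloro member, -12.3 kcal/mol, are about the same.

What about the level used for the geometries? The barrier in electronic energy above the separated molecules at B3LYP-D3(BJ)/def2-SVP in the gas phase for the chloro member, 18.1 kcal/mol, is higher than that for the methyl member, 15.3 kcal/mol.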